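Look first at what is drawn on the board. You have two dipoles, `Fc1ccccc1[C:4]#[N+:2][S-:5]` and `COC(=O)C[C:4]#[N+:2][S-:5]`, and each meets the same alkyne, `[CH:9]#[C:3]c1ccoc1`. Each dipole is a chain of three atoms, C4, N2 and S5, while the alkyne brings C3 and C9. C3 carries a furan ring and C9 carries a hydrogen. Two bonds form, C4-C3 and S5-C9, and they close a five-membered ring.

Where does the change sit? It sits on C4, an atom that gains a bond. In one member C4 carries a 2-fluorophenyl ring directly. In the other it carries a (methoxycarbonyl)methyl group, with a methylene between C4 and the ester group.

What would you expect from the structures alone? The forecaster reasoned that an aryl ring directly on C4 would conjugate with the dipole and stabilise the separated molecule. That stabilisation would have to be partly given up at the transition state. The forecaster judged that the (methoxycarbonyl)methyl group would offer no such conjugation. The forecaster pictured the aryl ring and its ortho fluorine pressing on the neighbouring furan ring more than a rotatable methylene arm would. The forecaster concluded that the (methoxycarbonyl)methyl member should have the lower barrier, and it guessed a size for the gap.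

What follows is electronic energy at ωB97M-V/def2-TZVP on geometries from B3LYP-D3(BJ)/def2-SVP in the gas phase wherever nothing else is named, with each barrier counted from the separated molecules. As to the direction, the blind forecast that the (methoxycarbonyl)methyl member would have the lower barrier holds: the barrier in electronic energy above the separated molecules at ωB97M-V/def2-TZVP//B3LYP-D3(BJ)/def2-SVP in the gas phase for the 2-fluorophenyl member, 10.1 kcal/mol, is higher than that for the (methoxycarbonyl)methyl member, 9.0 kcal/mol. The blind forecast of 2.0 kcal/mol for the gap by which the (methoxycarbonyl)methyl member would lie below the other, both barriers taken in electronic energy above the separated molecules at ωB97M-V/def2-TZVP//B3LYP-D3(BJ)/def2-SVP in the gas phase, came out 0.9 kcal/mol too large, which counts as a hit. What does the change on C4 do to the barrier? The barrier in electronic energy above the separated molecules at ωB97M-V/def2-TZVP//B3LYP-D3(BJ)/def2-SVP in the gas phase of the (methoxycarbonyl)methyl member lies 1.1 kcal/mol below that of the 2-fluorophenyl member. You can set a second pair of numbers beside that: the barrier in electronic energy above the separated molecules at B3LYP-D3(BJ)/def2-SVP in the gas phase for the 2-fluorophenyl member, 6.7 kcal/mol, is higher than that for the (methoxycarbonyl)methyl member, 4.6 kcal/mol.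

Now go to the transition states. By bond order is meant the Wiberg bond order in the IAO basis, by charge the IAO charge, at B3LYP-D3(BJ)/def2-SVP. The group sits on C4. How long is C4-C3 in each member? C4-C3 at the transition state of the (methoxycarbonyl)methyl member, 2.35 Å, is shorter than that bond at the transition state of the 2-fluorophenyl member, 2.39 Å. And S5-C9, at the far end of the dipole? S5-C9 at the transition state of the 2-fluorophenyl member, 2.52 Å, is shorter than that bond at the transition state of the (methoxycarbonyl)methyl member, 2.63 Å. How do the two bonds compare within the (methoxycarbonyl)methyl member? S5-C9 and C4-C3 are about equally far along at the transition state of the (methoxycarbonyl)methyl member. And where on the path do these structures stand? The transition state is early in both members.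

Where does the step end? The reaction energy in electronic energy between the separate, relaxed molecules of the two sides at ωB97M-V/def2-TZVP//B3LYP-D3(BJ)/def2-SVP in the gas phase for the 2-fluorophenyl member, -86.2 kcal/mol, is higher than that for the (methoxycarbonyl)methyl member, -89.5 kcal/mol.

Now the charges. The two members are about the same in the charge on C4, the charge on C3 and the charge on C9, all at the transition state. That leaves the sulfur end of the dipole: the charge on S5 at the transition state of the (methoxycarbonyl)methyl member, 0.04 e, is more negative than that at the transition state of the 2-fluorophenyl member, 0.08 e. Does the charge on S5 at the transition state go along with the barrier?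

In this pair the lower barrier in electronic energy above the separated molecules at ωB97M-V/def2-TZVP//B3LYP-D3(BJ)/def2-SVP in the gas phase goes with the less positive charge on S5 at the transition state.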